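`CC(C)O[c:5]1nc[cH:1][n:2][n:7]1.FC(F)C[C:6]#[CH:4]`

An isopropoxy group sits on C5 of the triazine `CC(C)O[c:5]1nc[cH:1][n:2][n:7]1`, and a hydrogen sits on C1. In the terminal alkyne `[CH:4]#[C:6]CC(F)F`, a methylene carrying a difluoromethyl group sits on C6, and a hydrogen sits on C4. The whole reaction is drawn as `CC(C)O[c:5]1nc[cH:1][n:2][n:7]1.FC(F)C[C:6]#[CH:4]>>CC(C)O[c:5]1nc[cH:1][c:6](CC(F)F)[cH:4]1.[N:2]#[N:7]`.

The step drawn here, read from left to right, is a Diels-Alder reaction of a triazine or pyridazine with an alkyne in which dinitrogen leaves in the same kinetic step. From the saddle point the path followed at this level leads down to the aromatic ring and dinitrogen and passes the bicyclic adduct's geometry without stopping at a minimum.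

Where do the reacting atoms lie in the triazine? Its six-membered ring runs from C5 through N7, N2 and C1, then through an unlabelled carbon bearing hydrogen and an unlabelled nitrogen back to C5. C5 and C1 stand opposite each other across the ring, and N7 and N2 are neighbours on one side of it.

Which bonds change? Two bonds form: C5-C4 forms at one end of the alkyne, and C1-C6 forms at the other. Two bonds break: C5-N7 breaks, and N2-C1 breaks. The ring bond N7-N2 is drawn as the triple bond of `N#N`, and the triple bond C4-C6 is drawn as a bond of the new ring.

What is new in the product? `CC(C)O[c:5]1[cH:4][c:6](CC(F)F)[cH:1]cn1` has a pyridine ring, with C4 and C6 in the places of N7 and N2. C6 carries the fluorinated side chain between C1 and C4, each of which bears a hydrogen, and C5 carries the isopropoxy group next to the ring nitrogen.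

Barriers from the separated molecules, in electronic energy, in the gas phase, on geometries optimised at B3LYP-D3(BJ)/def2-SVP. Between M06-2X/def2-TZVP and ωB97M-V/def2-TZVP this step's barrier moves by -0.6 kcal/mol: from 27.0 kcal/mol to 26.4 kcal/mol. The median move among 296 steps of its class computed alike is -0.5 kcal/mol; eight of ten of those steps lie between -1.0 kcal/mol and -0.1 kcal/mol: this step lies inside that span. In the median the class hardly moves, by -0.5 kcal/mol: what matters is the allowance; on a next step computed alike the M06-2X/def2-TZVP barrier and the class's median together estimate the barrier that ωB97M-V/def2-TZVP would give, allowance 0.5 kcal/mol: in eight of ten cases or more a counted step stayed within the allowance. Left as they are, this step's two barriers are 0.6 kcal/mol apart; the sum comes to 26.5 kcal/mol with the median, 0.1 kcal/mol away: within the allowance. This step belongs to the 296 steps counted.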